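Which bonds must be made and broken in `C[C:3](C(F)(F)F)=[CH2:5].Fc1c(F)c(F)c([C:6](=[O:4])[O:10][OH:9])c(F)c1F>>C[C@@:3]1(C(F)(F)F)[CH2:5][O:9]1.Fc1c(F)c(F)c([C:6]([OH:4])=[O:10])c(F)c1F`, and what does each molecule become?

The step drawn here, read from left to right, is an epoxidation of an alkene by a peracid (the Prilezhaev reaction).

C5-O9, C3-O9 and H9-O4 have to be made; O9-H9 and O9-O10 have to be broken. The left side holds two molecules. The alkene has a double bond between C3 and C5; C3 carries a methyl group and a trifluoromethyl group, and C5 is a methylene end with two hydrogens. The peracid is built on a benzene ring with five fluorine atoms, and the sixth ring carbon bears C6. C6 has a double bond to O4 and a single bond to O10, and the peroxy chain runs from O10 to O9 and from O9 to H9.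

O9 is the oxygen that passes to the alkene: it leaves O10 and takes C3 and C5 as its new partners. H9 passes from O9 to O4. C5-C3 drops to a single bond, and C3, C5 and O9 close a three-membered ring, the epoxide on the right side. In that epoxide C3 bears the methyl group, the trifluoromethyl group, C5 and O9, four different partners, and the drawing gives it one configuration. The second product is pentafluorobenzoic acid: O10-C6 rises to a double bond, C6-O4 drops to a single bond, and O4 now carries the former H9.

The comparison is of electronic energies in the gas phase; one set of geometries, optimised at B3LYP-D3(BJ)/def2-SVP, serves both levels; a reaction energy is the difference between the separate, relaxed molecules of the two sides.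

At B3LYP-D3(BJ)/def2-SVP this step's reaction energy is -49.6 kcal/mol; at B3LYP-D3(BJ)/def2-TZVP it is -46.3 kcal/mol; the shift is +3.3 kcal/mol.

In this class, with 503 steps counted, the median shift is +2.8 kcal/mol, with eight of ten between +2.3 kcal/mol and +3.4 kcal/mol; this step is among those counted and lies inside that span.

Given a further step of the class, the reaction energy at B3LYP-D3(BJ)/def2-TZVP is estimated as the one at B3LYP-D3(BJ)/def2-SVP plus 2.8 kcal/mol, with a margin of 0.6 kcal/mol (how far that span reaches from its median); the margin is on the shift between the two levels alone, not on how accurate either level is.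

Applied to this step, the rule turns -49.6 kcal/mol into -46.8 kcal/mol (plus 2.8 kcal/mol), where B3LYP-D3(BJ)/def2-TZVP gives -46.3 kcal/mol; the difference, 0.5 kcal/mol, is inside the margin.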